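`FC(F)(F)[C:2]([CH:3]=[CH2:7])=[O:4].C/[CH:9]=[CH:6]\c1ccco1`

Notes for later. C2 carries the trifluoromethyl group and the carbonyl oxygen O4, and its other neighbour is C3, which is double-bonded to the terminal methylene C7. In the other partner C6 carries the furan ring, C9 carries the methyl group, and C6 and C9 are joined by a cis double bond.

The reaction as drawn: `FC(F)(F)[C:2]([CH:3]=[CH2:7])=[O:4].C/[CH:9]=[CH:6]\c1ccco1>>C[C@@H:9]1[O:4][C:2](C(F)(F)F)=[CH:3][CH2:7][C@@H:6]1c1ccco1`. The step drawn here, read from left to right, is a hetero-Diels-Alder reaction of a heterodiene with an alkene.

Two bonds form, C7-C6 and O4-C9. C2-O4 drops to a single bond, C7-C3 drops to a single bond, C6-C9 drops to a single bond, and C3-C2 rises to a double bond. The reacting atoms make a ring of six at the transition state, and the shape is exo.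

The forecaster reasoned that the trifluoromethyl group should pull electron density out of the heterodiene and the furan ring should donate into the alkene, so the two partners would be matched in polarity. It reasoned from that match to a figure for the barrier. The forecaster reasoned that C7 should be the best electron acceptor and C6 the nucleophilic end of the alkene (probably a mistake, since donation from the furan ring favours C9 as that end), so on that premise C7-C6 should change before O4-C9. The forecaster assumed that a fully open zwitterion would have no strong stabilization, so it expected a single stage with no intermediate. It expected a central transition state, with the carbon-carbon bond partly made and the carbon-oxygen bond just starting.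

Conventions for the numbers: unless the sentence names something else, read every energy as electronic energy at B3LYP-D3(BJ)/def2-SVP in the gas phase and every barrier as measured from the complex of the two partners. Bond orders are Wiberg bond orders in the IAO basis.

In the calculation, C7-C6 and O4-C9 are the bonds to watch: 50% of the way along the stretch of the path in which the bonds change, the electronic energy at B3LYP-D3(BJ)/def2-SVP in the gas phase lies 23.6 kcal/mol above the complex of the two partners; C7-C6 measures 2.09 Å (bond order 0.45), O4-C9 measures 2.07 Å (0.34).

Where does the transition state lie? 48% of the stretch of the path in which the bonds change lies before the transition state. The blind forecast that the transition state would be central does not hold: judged by how far the bond changes have come at the transition state, 39% on average (under 40% early, over 60% late), the transition state is early; the per cent of the stretch says where it lies on the way, which is another measure.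

Do C7-C6 and O4-C9 change together or one after the other? The blind forecast that C7-C6 would change before O4-C9 along the path has the numbers leaning in its favour: they put C7-C6 ahead, though not by enough on every measure for a firm call. Per bond, C7-C6 has made half of its change by 52% of the stretch of the path in which the bonds change, and O4-C9 has made half of its change by 58% of that stretch. On the shape of the path, the blind forecast that the path would run in one stage holds: the path runs in one stage.

How high is the barrier? The calculation arrives at a barrier that comes to 26.6 kcal/mol above the complex of the two partners, in electronic energy at ωB97M-V/def2-TZVP//B3LYP-D3(BJ)/def2-SVP in the gas phase. Alongside it stands a barrier that comes to 23.6 kcal/mol above the complex of the two partners, in electronic energy at B3LYP-D3(BJ)/def2-SVP in the gas phase. The blind forecast of 15.0 kcal/mol for the barrier in electronic energy above the complex of the two partners at B3LYP-D3(BJ)/def2-SVP in the gas phase came out 8.6 kcal/mol too low.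

Then back to C7-C6 and O4-C9: 99% of the way along the stretch of the path in which the bonds change, the electronic energy at B3LYP-D3(BJ)/def2-SVP in the gas phase lies 8.0 kcal/mol below the complex of the two partners; C7-C6 measures 1.58 Å (bond order 0.95), O4-C9 measures 1.56 Å (0.85). At 99% of that stretch the path is not yet at its end: the energy there lies 15.1 kcal/mol above the minimum at the product end of the path. The calculation then gives a reaction energy of -23.1 kcal/mol between the minima at the two ends of the path, in electronic energy at B3LYP-D3(BJ)/def2-SVP in the gas phase.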